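When a hydrogen moves in one reaction and stays put in the other, how do I follow the two side by side, from their drawings to their final numbers?

Begin with the drawings and take your time over them. The first reaction is `C[CH2:8][NH:10][NH2:6].C[N:2]=[O:7]>>C[N:2]([OH:7])[NH:10][NH:6][CH2:8]C`, and the second reaction is `[O:9]=[CH2:11].[H]/N=[CH:12]\[CH2:5]/C(C)=N/[H]>>[H]/N=[CH:12]\[O:9][CH2:11][CH2:5]/C(C)=N/[H]`.

Take the first reaction and go through what enters it. One partner is a hydrazine with an ethyl group. Its end nitrogen, N6, carries H6 and one further hydrogen. N6 is bonded to N10, which carries one hydrogen and the ethyl group, attached through the methylene carbon C8. The other partner is a nitroso compound: N2 carries a methyl group and is doubly bonded to O7.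

Now cover the left side and hunt for the same labels on the right of the arrow. This is the habit worth learning: each label tells you where an atom has gone. C8 now stands on N6, and the ethyl group has moved from one nitrogen of the hydrazine to the other. C8-N10 breaks and C8-N6 forms. N2 has found N10, and N2-N10 forms. H6 has moved from nitrogen to oxygen: N6-H6 breaks and O7-H6 forms. N2-O7 drops to a single bond.

Count what you have found: three bonds form, two break, and one double bond ends single. The reacting atoms form a ring of six atoms at the transition state. The two methyl groups are spectators, touched by none of the changing bonds. What stands at the end is a chain of three nitrogens, with N2 bonded to N10 and N10 bonded to N6. N2 holds its methyl group and a hydroxy group made of O7 and the former H6. N10 keeps its hydrogen. N6 holds one hydrogen and the ethyl group. That chain and that hydroxy group were absent at the start, and the nitroso double bond has gone.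

The level is ωB97M-V/def2-TZVP on geometries from B3LYP-D3(BJ)/def2-SVP in the gas phase throughout; each barrier is counted from the separated molecules. Zero-point and thermal terms come from a frequency calculation at B3LYP-D3(BJ)/def2-SVP, at 298.15 K. The barrier of the first reaction, kind by kind, in kcal/mol: 81.0 (electronic energy), 80.9 (with zero-point energy), 80.0 (enthalpy), 92.9 (free energy, harmonic, 1 atm), 91.3 (free energy, low modes after Grimme, 1 M).

Turn now to the second reaction and read it the same way. Formaldehyde enters it, with C11 doubly bonded to O9. Its partner is an open chain of three carbons with a nitrogen double bond at each end of the chain. C12 carries one hydrogen and a double bond to a nitrogen that bears a hydrogen. C12 is bonded to the methylene carbon C5. C5 is bonded to a carbon that carries a methyl group and a double bond to another nitrogen bearing a hydrogen.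

Again, look for the labels on the right of the arrow. C12 and C5 were neighbours at the start, and now they stand apart, with O9 and C11 between them. C5-C12 breaks. C11-C5 forms, and C12-O9 forms. C11-O9 drops to a single bond.

The count here is two bonds formed, one broken, and one double bond ended single. The reacting atoms form a ring of four atoms at the transition state. Both nitrogen double bonds and the methyl group stand on the right just where they stood on the left. The end of the story is a chain running from C12 through O9 and C11 to C5. An oxygen now bridges two carbons, and the carbon of formaldehyde has become a methylene group inside the chain.

For the second reaction, in kcal/mol: 81.7 in electronic energy, 81.4 with zero-point energy, 80.8 as an enthalpy, 92.2 as a free energy (harmonic, 1 atm), 90.5 as a free energy (low modes after Grimme, 1 M).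

Moving the standard state from 1 atm to 1 M lowers both free-energy barriers by 1.9 kcal/mol at 298.15 K (RT ln 24.46): in each reaction two molecules become one saddle point. The low modes' treatment after Grimme moves the first reaction's barrier by +0.3 and the second's by +0.2 kcal/mol in the last step, apart from the standard state.

Lay the two drawings next to each other and read them once more. In each reaction one partner brings a double bond to oxygen, and that double bond ends single: nitrogen to oxygen in the first reaction, carbon to oxygen in the second reaction. In each reaction the other partner gives up a bond to carbon from its backbone. Past that, the drawings part ways. The first reaction builds a bond between two nitrogens, and the second reaction builds a bond between two carbons. The oxygen ends in a hydroxy group in the first reaction and between two carbons in the second reaction. The ring of reacting atoms has six members in the first reaction and four in the second reaction.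

Now place the bonds to hydrogen in each drawing: in the first reaction a hydrogen is among the atoms whose bonds form or break, in the second reaction none is; both start from two molecules and end as one; the two are paired because their electronic barriers lie within 5.0 kcal/mol, their heavy atoms within three, they share no molecule and are not of one class.

In electronic energy and in free energy (low modes after Grimme, 1 M) alike the two barriers lie within 1.0 kcal/mol of each other. Zero-point energy gives +0.2, the step to enthalpy -0.3, the step to free energy +1.5 and the last step +0.1 kcal/mol to the first reaction's barrier less the second's: in sum +1.5 kcal/mol, from -0.7 kcal/mol in electronic energy to +0.8 kcal/mol in free energy (low modes after Grimme, 1 M); a plus raises the first reaction's barrier against the second's. Of the four steps the step to free energy moves the gap most; that step leads in 42 of every 100 pairs of this kind (a hydrogen at the changing bonds in one reaction alone; both from two molecules to one) chosen as this one is, computed alike, in which one step leads at all. From enthalpy to free energy (harmonic, 1 atm) the first reaction's barrier shifts by +12.9 and the second reaction's by +11.4 kcal/mol; 1.5 kcal/mol lies between the two steps, and the higher one is the first reaction's. The first reaction: translation +10.6, rotation +5.3, vibrations -3.0 kcal/mol: together the step of +12.9 kcal/mol from enthalpy to free energy (harmonic, 1 atm). Of the second reaction's step of +11.4 kcal/mol from enthalpy to free energy (harmonic, 1 atm), translation gives +10.5, rotation +4.2, the vibrations -3.3 kcal/mol. The gap between the two steps comes from the motion of whole molecules (translation and rotation): 1.2 kcal/mol; in the vibrations the two steps differ by no more than 0.5 kcal/mol; in 82 of 100 pairs of this kind in which this step leads the larger of the two differences comes from the motion of whole molecules. This pair's two zero-point steps are about the same; in 67 of 100 pairs of this kind the zero-point step is the lower where a hydrogen is among the atoms whose bonds form or break; this share is counted over all pairs of the kind, and asks only which zero-point step is the lower.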